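How high is the barrier of the step `Br[C:8]([CH:2]=[CH2:4])=[CH2:9].C/[N:7]=[CH:1]/c1cccc(F)c1>>C[N:7]1[CH2:9][C:8](Br)=[CH:2][CH2:4][C@H:1]1c1cccc(F)c1` at each level of theory at hand, and how far does the number differ from level to level?

The ring of reacting atoms at the saddle point holds six atoms, C1, N7, C9, C8, C2 and C4, and the transition state is endo. The step drawn here, read from left to right, is a hetero-Diels-Alder reaction of a diene with a heterodienophile. The diene `[CH2:4]=[CH:2][C:8](=[CH2:9])Br` carries bromine on C8, and its chain runs C4, C2, C8, C9. The heterodienophile `C/[N:7]=[CH:1]/c1cccc(F)c1` has its carbon-nitrogen double bond between C1 and N7, with a fluorophenyl group on C1 and a methyl group on N7. In the product `C[N:7]1[CH2:9][C:8](Br)=[CH:2][CH2:4][C@H:1]1c1cccc(F)c1`, C4-C1 and C9-N7 are the new bonds. C2-C8 rises to a double bond. C4-C2 drops to a single bond, C8-C9 drops to a single bond, and C1-N7 drops to a single bond.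

The saddle point and the minima on both sides were optimised at B3LYP-D3(BJ)/def2-SVP, and each other level is a single point on those structures. What is the barrier at the geometry's own level? What do the single points give for the same saddle point?

What follows is electronic energy at B3LYP-D3(BJ)/def2-SVP in the gas phase, with each barrier counted from the separated molecules, wherever nothing else is named. On that footing the step has an 18.7 kcal/mol barrier at B3LYP-D3(BJ)/def2-SVP in the gas phase, in electronic energy, above the separated molecules. The first single point brings a 31.5 kcal/mol barrier at B3LYP/def2-SVP//B3LYP-D3(BJ)/def2-SVP in the gas phase, in electronic energy, above the separated molecules. The second, on the same basis set, brings a 22.1 kcal/mol barrier at ωB97X-D/def2-SVP//B3LYP-D3(BJ)/def2-SVP in the gas phase, in electronic energy, above the separated molecules. The third changes the basis set as well and brings a 19.9 kcal/mol barrier at PBE0-D3(BJ)/def2-TZVP//B3LYP-D3(BJ)/def2-SVP in the gas phase, in electronic energy, above the separated molecules.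

Now the two ends of the path. The geometry's own level assigns the step a reaction energy of -31.6 kcal/mol at B3LYP-D3(BJ)/def2-SVP in the gas phase, in electronic energy, between the separate, relaxed molecules of the two sides. The first single point yields a reaction energy of -22.2 kcal/mol at B3LYP/def2-SVP//B3LYP-D3(BJ)/def2-SVP in the gas phase, in electronic energy, between the separate, relaxed molecules of the two sides. The second yields a reaction energy of -39.8 kcal/mol at ωB97X-D/def2-SVP//B3LYP-D3(BJ)/def2-SVP in the gas phase, in electronic energy, between the separate, relaxed molecules of the two sides. The third yields a reaction energy of -35.7 kcal/mol at PBE0-D3(BJ)/def2-TZVP//B3LYP-D3(BJ)/def2-SVP in the gas phase, in electronic energy, between the separate, relaxed molecules of the two sides.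

How far does each barrier lie from the one at the geometry's own level? Taking the single points in the same order, from B3LYP-D3(BJ)/def2-SVP to B3LYP/def2-SVP//B3LYP-D3(BJ)/def2-SVP the barrier, counted from the separated molecules, rises by 12.8 kcal/mol; both barriers are in electronic energy in the gas phase. For the second single point, from B3LYP-D3(BJ)/def2-SVP to ωB97X-D/def2-SVP//B3LYP-D3(BJ)/def2-SVP the barrier, counted from the separated molecules, rises by 3.4 kcal/mol; both barriers are in electronic energy in the gas phase. For the third, from B3LYP-D3(BJ)/def2-SVP to PBE0-D3(BJ)/def2-TZVP//B3LYP-D3(BJ)/def2-SVP the barrier, counted from the separated molecules, rises by 1.2 kcal/mol; both barriers are in electronic energy in the gas phase.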